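Notes to self on this step, structures first. In `CC(=O)[CH:7]=[N+:8]=[N-:3]`, C7 carries an acetyl group and one hydrogen, the carbonyl carbon sitting directly on C7, and the chain runs on through N8 to N3. N8 has the formal plus charge and N3 the formal minus charge. In `COC[CH:6]=[S:4]`, C6 carries a methoxymethyl group and one hydrogen and is double-bonded to S4, whose only neighbour is C6. The ether oxygen stands one carbon away from C6. The product as drawn is `COC[C@@H:6]1[N:3]=[N:8][C@H:7](C(C)=O)[S:4]1`.

As drawn, from left to right, this step is a 1,3-dipolar cycloaddition of a diazo compound to a thiocarbonyl group.

Reading the drawing: the chain C7, N8, N3 has three atoms and S4 with C6 adds two, so a ring of five atoms closes, in the order C6, N3, N8, C7, S4. Two bonds form, C7-S4 and N3-C6. C7-N8 drops to a single bond, and so does S4-C6. N8-N3 is drawn double on both sides. The acetyl group stays on C7 and the methoxymethyl group stays on C6, and each of these two ring carbons ends up with four different substituents.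

Now the path, taking the open points one by one. For everything below, energies are given in electronic energy at B3LYP-D3(BJ)/def2-SVP in the gas phase, unless something else is named, and a barrier is counted from the complex of the two partners. Also, the bond orders are of Wiberg's kind, in the IAO basis and the charges are IAO charges.

The atoms to watch are C7 with S4, and N3 with C6. In the calculation, the point at 3% of the stretch of the path in which the bonds change has an electronic energy at B3LYP-D3(BJ)/def2-SVP in the gas phase of 4.4 kcal/mol above the complex of the two partners, with 2.87 Å for C7-S4 (bond order 0.06), 2.67 Å for N3-C6 (0.06).

Do C7-S4 and N3-C6 change together or one after the other? Along the path N3-C6 and C7-S4 change together. Per bond, C7-S4 is half changed at 59% of the stretch of the path in which the bonds change, and N3-C6 is half changed at 58% of that stretch. The path has a single stage.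

Where does the transition state lie? The transition state lies at 49% of the stretch of the path in which the bonds change. In the optimised structure the reacting atoms form a ring of five atoms, and the carbonyl group on C7 is s-cis: its oxygen is on the same side of its bond to C7 as the double bond C7-N8.

How high is the climb to it? The calculation has a barrier of 12.5 kcal/mol at B3LYP-D3(BJ)/def2-SVP in the gas phase, in electronic energy, above the complex of the two partners. Beside it stands a barrier of 14.5 kcal/mol at ωB97M-V/def2-TZVP//B3LYP-D3(BJ)/def2-SVP in the gas phase, in electronic energy, above the complex of the two partners.

How far have the two forming bonds come at that saddle point? The two forming bonds have made 37% of their change in bond order at the transition state, on average: by that measure (under 40% early, over 60% late) it is early; where it lies on the way, in per cent of the stretch, is another measure.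

And which of the two has come further there? N3-C6 and C7-S4 are about equally far along at the transition state.

Look at C7-S4 and N3-C6 at that point: the point at 49% of the stretch of the path in which the bonds change has an electronic energy at B3LYP-D3(BJ)/def2-SVP in the gas phase of 12.5 kcal/mol above the complex of the two partners, with 2.44 Å for C7-S4 (bond order 0.34), 2.12 Å for N3-C6 (0.39).

Note that the point at 49% of that stretch is not the path's end: its energy stands 28.8 kcal/mol above the minimum at the product end of the path. For the whole step, the calculation gives a -16.3 kcal/mol reaction energy at B3LYP-D3(BJ)/def2-SVP in the gas phase, in electronic energy, between the minima at the two ends of the path.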